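`Cl[B:7](Cl)[CH2:2]/[CH:1]=[CH:4]/Br>>Cl[B:7](Cl)[C@H:4](Br)[CH:1]=[CH2:2]`

`N#CC/[CH:4]=[CH:1]/[CH2:2][B:7](Cl)Cl>>N#CC[C@H:4]([CH:1]=[CH2:2])[B:7](Cl)Cl`

Each of the two reactions drawn here, read from left to right, is a 1,3-borotropic shift of an allylboron compound.

Both reactions share a three-carbon chain, C2, C1 and C4, and a dichloroboryl group with its boron atom B7. In each reactant B7 is bonded to the methylene carbon C2, and C1-C4 is the double bond of the chain. The change of bonds is the same in the two reactions: B7-C4 forms and B7-C2 breaks, C1-C4 drops to a single bond, and C2-C1 rises to a double bond. The one group that is changed sits on C4, the atom that gains the bond to boron: the bromo member carries a bromine atom there, the cyanomethyl member a cyanomethyl group, whose cyano group stands one methylene away from C4. Each product has B7 on C4, which bears a hydrogen, the varied group and a vinyl group made of C1 and C2, with C2 as a terminal methylene.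

Every barrier below is computed at B3LYP-D3(BJ)/def2-SVP in the gas phase; two barriers that lie 1.0 kcal/mol or less apart count as too close to call; for either member a barrier is the height above the reactant at its lowest located minimum; no structure is optimised anew for the other kind of energy: geometries and harmonic frequencies are those of B3LYP-D3(BJ)/def2-SVP; for the free energies every molecule counts as an ideal gas at 1 atm and 298.15 K.

The bromo member's barrier stands at 27.7 kcal/mol and the cyanomethyl member's at 24.7 kcal/mol in electronic energy, a gap of 3.0 kcal/mol with the cyanomethyl member as the lower.

In free energy one finds a barrier of 29.8 kcal/mol for the bromo member and of 26.9 kcal/mol for the cyanomethyl member, a gap of 2.9 kcal/mol with the cyanomethyl member as the lower.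

The bromo member's barrier moves by +2.1 kcal/mol from electronic energy to free energy, the cyanomethyl member's by +2.2 kcal/mol; the gap between the two, counted as the cyanomethyl member's barrier less the bromo member's, changes from -3.0 kcal/mol to -2.9 kcal/mol, by 0.1 kcal/mol.

Across 130 counted pairs of 95 reactions in this class, the sizes of the moves have these medians: 2.2 kcal/mol for a barrier, 0.5 kcal/mol for a gap; for eight of ten gaps the move is 0.9 kcal/mol or less; counted over the 88 pairs whose gap is called in electronic energy: the same order in free energy in 82, the other order in none, too close to call in 6; this pair is one of those counted.

As for a further pair of this class, the gap in electronic energy carries over to free energy as it is, within 0.9 kcal/mol in eight cases of ten; a single barrier is another matter: its median move, 2.2 kcal/mol, is at least twice the gap's, 0.5 kcal/mol; none of these numbers says how accurate the harmonic treatment is.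

This pair's gap moves by 0.1 kcal/mol, within the allowance of 0.9 kcal/mol; the cyanomethyl member has the lower barrier in electronic energy and in free energy alike: the order holds.

How often such an estimate holds was counted on some computed cases of the class; for further cases it may hold less often.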